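`C/[N:4]=[C:1](\c1ccncc1)[O:6][c:9]1ccccc1`

Notes to self, so I can rebuild this step later. Start with what sits where. N4 carries a methyl group and is drawn double-bonded to C1. C1 also bears a pyridine ring and a single bond to O6. O6 in turn holds the phenyl ring through C9, and that ring has no other substituent. The reaction as drawn is `C/[N:4]=[C:1](\c1ccncc1)[O:6][c:9]1ccccc1>>C[N:4]([C:1](c1ccncc1)=[O:6])[c:9]1ccccc1`. The step drawn here, read from left to right, is a Chapman rearrangement.

C9-N4 forms and C9-O6 breaks, so the phenyl ring moves from O6 to N4. O6-C1 rises to a double bond and C1-N4 drops to a single bond.

Now the reasoning from the structures alone. The forecaster reasoned that N4 would attack C9 through a tight cyclic arrangement, with C9 pushed toward a tetrahedral geometry. It expected a high barrier, since the plain phenyl ring would offer no strong help with negative charge on C9. The pyridine ring on C1 should make N4 a weaker nucleophile as well. The forecaster reasoned that C9-N4 would run ahead of the loss of C9-O6, since the ring could absorb the charge for a while. The forecaster thought that the new carbon-oxygen double bond of the amide would pull the transition state toward the reactant side. It judged that the distortion needed at C9 would keep the transition state near the middle. The path should then run in one stage, with no intermediate on the way to the amide.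

Now the calculation. Unless something else is named, an energy here is an electronic energy at B3LYP-D3(BJ)/def2-SVP in the gas phase, and a barrier is counted from the minimum at the reactant end of the path. The bond orders are of Wiberg's kind, in the IAO basis and the charges are IAO charges.

Look at C9 and its distances to N4 and O6: at 27% of the stretch of the path in which the bonds change the electronic energy at B3LYP-D3(BJ)/def2-SVP in the gas phase is 33.4 kcal/mol above the minimum at the reactant end of the path, with C9-N4 at 2.01 Å (bond order 0.23), C9-O6 at 1.55 Å (0.80).

Where does the transition state lie? The transition state comes at 47% of the stretch of the path in which the bonds change. The blind forecast that the transition state would be central holds: judged by how far the bond changes have come, the transition state is central.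

The climb to the transition state comes out as a barrier of 40.6 kcal/mol in electronic energy above the minimum at the reactant end of the path at B3LYP-D3(BJ)/def2-SVP in the gas phase. Beside that stands a barrier of 41.6 kcal/mol in electronic energy above the minimum at the reactant end of the path at ωB97M-V/def2-TZVP//B3LYP-D3(BJ)/def2-SVP in the gas phase. The blind forecast of 39.0 kcal/mol for the barrier in electronic energy above the minimum at the reactant end of the path at B3LYP-D3(BJ)/def2-SVP in the gas phase came out 1.6 kcal/mol too low, which counts as a hit.

Bond by bond, C9-N4 reaches half of its change at 47% of the stretch of the path in which the bonds change, while C9-O6 reaches half of its change at 52% of that stretch. Now the sequence. The blind forecast that C9-N4 would change before C9-O6 along the path stays open: the calculation does not settle it.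

As for the overall shape, the forecast that the path would run in one stage holds: the path has a single stage.

Back to C9 and its two neighbours, N4 and O6: at 95% of the stretch of the path in which the bonds change the electronic energy at B3LYP-D3(BJ)/def2-SVP in the gas phase is 6.1 kcal/mol above the minimum at the reactant end of the path, with C9-N4 at 1.51 Å (bond order 0.93), C9-O6 at 2.18 Å (0.06). At 95% of that stretch the path is not yet at its end: the energy there lies 23.7 kcal/mol above the minimum at the product end of the path. The calculation gives a reaction energy of -17.6 kcal/mol in electronic energy between the minima at the two ends of the path at B3LYP-D3(BJ)/def2-SVP in the gas phase.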